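Bonds to make and break in `[CH:8]#[N+:6][O-:2].CC(=O)/[CH:9]=[CH:7]/[N:5](C)C>>CC(=O)[C@@H:9]1[O:2][N:6]=[CH:8][C@H:7]1[N:5](C)C`: C8-C7 and O2-C9 form, and two further bonds, C8-N6 and C7-C9, change in the same step as drawn. As drawn, from left to right, this step is a 1,3-dipolar cycloaddition of a nitrile oxide to an alkene. The nitrile oxide, `[CH:8]#[N+:6][O-:2]`, is a chain of three heavy atoms: C8 carries one hydrogen and a triple bond to N6, N6 carries the formal positive charge, and O2 carries the formal negative charge. The alkene, `CC(=O)/[CH:9]=[CH:7]/[N:5](C)C`, has its double bond between C7 and C9, drawn trans. C9 bears one hydrogen and an acetyl group. C7 bears one hydrogen and a dimethylamino group, attached through N5, which carries the two methyl groups. The two alkene carbons are different, and the drawing pairs them with the ends of the three-atom chain in one particular way: C8 joins C7, the carbon with the dimethylamino group, and O2 joins C9, the carbon with the acetyl group. C8-N6 drops to a double bond and C7-C9 drops to a single bond. N6-O2 and C7-N5 are drawn single on both sides of the arrow. No bond breaks as drawn, and both formal charges are gone from the product. New in `CC(=O)[C@@H:9]1[O:2][N:6]=[CH:8][C@H:7]1[N:5](C)C` is a five-membered ring, closed through the C8-C7 and O2-C9 bonds: C8 keeps its hydrogen and is doubly bonded to N6, C7 still bears the dimethylamino group, C9 bears the acetyl group and now O2, and both C7 and C9 are drawn as stereocentres. Gas phase, electronic energies, barriers from the separated molecules; the geometries come from B3LYP-D3(BJ)/def2-SVP. From B3LYP-D3(BJ)/def2-SVP to B3LYP-D3(BJ)/def2-TZVP this step's barrier goes from 15.4 kcal/mol to 17.9 kcal/mol: by +2.5 kcal/mol. Over 1,453 steps of the class, computed alike, that change has a median of +2.9 kcal/mol; its middle eight tenths run from +2.1 kcal/mol to +4.0 kcal/mol: this step lies inside that span. Add the class's median to a barrier at B3LYP-D3(BJ)/def2-SVP: in eight of ten or more of these steps the sum lay within 1.1 kcal/mol of the barrier at B3LYP-D3(BJ)/def2-TZVP; on a next step of the class allow for as much. Tried on this step: 18.3 kcal/mol expected, 17.9 kcal/mol found at B3LYP-D3(BJ)/def2-TZVP: off by 0.4 kcal/mol, inside the allowance.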